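The forecaster thought of the carbene carbon on seeing `[F:6][C:8][F:3].COC(OC)[C:7]#[C:1]c1ccccc1>>COC(OC)[C:7]1=[C:1](c2ccccc2)[C@@:8]1([F:6])[F:3]`. The step drawn here, read from left to right, is an addition of a singlet carbene to an alkyne (a cyclopropene forms). Partner A is `[F:6][C:8][F:3]`, which bears F3, F6 and C8, and partner B is `COC([C:7]#[C:1]c1ccccc1)OC`, which bears C1 and C7.

I read the drawing next. C8 carries the two fluorines, F3 and F6. C1 carries the phenyl group. C7 carries the dimethoxymethyl group. C7 and C1 share the triple bond. C8 has to bond to both of them. So the bonds that form are C8-C7 and C8-C1.

The forecaster reasoned that the fluorine lone pairs would feed the empty p orbital on C8. That should make the carbene a stabilized singlet, sluggish and mildly electrophilic. Its additions should carry a real barrier. The forecaster judged an alkyne to be a poorer pi donor than an alkene. It expected a climb above what this carbene needs with simple alkenes. It reasoned that a strongly exothermic step would temper that climb.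

The forecaster pictured the empty p orbital of C8 engaging the alkyne pi cloud. Positive character should then build on the alkyne carbon that C8 has yet to reach. The phenyl group on C1 could spread such charge. The forecaster argued that the dimethoxymethyl group on C7 would offer no such help. So C8 should lean toward C7 and stay further from C1. The forecaster assumed that both forming bonds would still be long at the saddle point. It expected the alkyne to be bent little there. It concluded that a strongly exothermic step with such a geometry would have an early transition state.

Now I want the height of the climb. Unless something else is named, an energy here is an electronic energy at ωB97M-V/def2-TZVP on geometries from B3LYP-D3(BJ)/def2-SVP in the gas phase, and a barrier is counted from the complex of the two partners. The barrier in electronic energy above the complex of the two partners in the gas phase, always with the saddle point and the minima on both sides as optimised at B3LYP-D3(BJ)/def2-SVP, comes to 4.0 kcal/mol at B3LYP-D3(BJ)/def2-SVP, 6.3 kcal/mol at M06-2X/6-311+G(d,p), 7.2 kcal/mol at M06-2X/def2-TZVP, 2.9 kcal/mol at PBE0-D3(BJ)/def2-TZVP and 8.6 kcal/mol at ωB97M-V/def2-TZVP. The blind forecast of 13.0 kcal/mol for the barrier in electronic energy above the complex of the two partners at ωB97M-V/def2-TZVP//B3LYP-D3(BJ)/def2-SVP in the gas phase was 4.4 kcal/mol too high.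

I note the overall energy next. The step carries a reaction energy of -50.5 kcal/mol in electronic energy between the minima at the two ends of the path at ωB97M-V/def2-TZVP//B3LYP-D3(BJ)/def2-SVP in the gas phase.

Which partner pays for the shape change? The electronic distortion energy of partner B at B3LYP-D3(BJ)/def2-SVP in the gas phase, 4.7 kcal/mol, is larger than that of partner A, 0.6 kcal/mol. The contact itself brings an electronic interaction energy of -6.8 kcal/mol between the two distorted partners at the transition state at B3LYP-D3(BJ)/def2-SVP in the gas phase.

On to the geometry. The optimised saddle point has a C8-C7 distance of 2.07 Å at the transition state. The forecast of 2.20 Å for C8-C7 was 0.13 Å too long, which counts as a hit. The other contact comes out as a C8-C1 distance of 2.60 Å. The forecast of 2.55 Å for C8-C1 was 0.05 Å too short, which counts as a hit. The finished ring has a C8-C7 distance of 1.45 Å at the product end of the path and a C8-C1 distance of 1.45 Å.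

Charges are IAO charges and bond orders are Wiberg bond orders in the IAO basis, at B3LYP-D3(BJ)/def2-SVP. How far have the bonds come at the saddle point? The structure shows C8-C7 with a bond order of 0.33 at the transition state and C8-C1 with a bond order of 0.21. Between the alkyne carbons I find C7-C1 with a bond order of 2.44. The carbene side has F6-C8 with a bond order of 1.08 and C8-F3 with a bond order of 1.06. C8-C7 stands at 31% of its change in bond order, and C8-C1 stands at 19% of its change in bond order. The two forming bonds have made 25% of their change in bond order on average. The same structure has a synchronicity of 0.78 at the transition state. The path runs in one stage. The blind forecast that the transition state would be early holds: the saddle point is early.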